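`O=C[C:3]([CH:2]=[CH2:1])=[CH2:9].c1ccc([CH:7]=[S:6])cc1>>O=C[C:3]1=[CH:2][CH2:1][C@H:7](c2ccccc2)[S:6][CH2:9]1`

`CO[C:3]([CH:2]=[CH2:1])=[CH2:9].c1ccc([CH:7]=[S:6])cc1>>CO[C:3]1=[CH:2][CH2:1][C@@H:7](c2ccccc2)[S:6][CH2:9]1`

The pair shown is made of two reactions of a single class: each time, from left to right as drawn, a hetero-Diels-Alder reaction of a diene with a thiocarbonyl compound.

Same in both: the thiocarbonyl partner, with S6 double-bonded to C7 and a phenyl ring on C7, and the four-carbon diene chain C1, C2, C3, C9, with its double bonds at C1-C2 and C3-C9. Left-hand side of the formyl member: that diene with a formyl group on C3, plus the partner. Left-hand side of the methoxy member: the diene with a methoxy group on C3, plus the same partner. Each right-hand side is a single molecule, a six-membered ring made of C1, C2, C3, C9, S6 and C7. Now the bonds, once for both members. C1-C7 forms. C9-S6 forms. These two close the ring. C1-C2 drops to a single bond, C3-C9 drops to a single bond, and C7-S6 drops to a single bond. C2-C3 rises to a double bond. The one changed group is formyl versus methoxy, and it sits on C3 on both sides: formyl through its carbon, methoxy through its oxygen. C3 is itself an atom whose bonds change, at C2-C3 and C3-C9, though neither new bond ends there. In the ring, C3 is next to C9, one end of a new bond.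

Reactants and products keep the structures optimised at B3LYP-D3(BJ)/def2-SVP, at whichever level their energy is computed; the reaction energies compared are electronic ones, for the gas phase; two reaction energies within 1.0 kcal/mol of each other are too close to call; otherwise the more negative one is named as the lower; one definition serves both members: right-hand side less left-hand side, taken between the separate, relaxed molecules of the two sides.

The formyl member has a reaction energy of -31.8 kcal/mol at B3LYP/def2-SVP, the methoxy member one of -26.9 kcal/mol, so that the formyl member lies 4.9 kcal/mol lower.

At B3LYP-D3(BJ)/def2-SVP, -40.0 kcal/mol is computed as the reaction energy of the formyl member, -35.2 kcal/mol as that of the methoxy member; the two differ by 4.8 kcal/mol, with the formyl member the lower.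

On paper, the methoxy member's reaction forwards and the formyl member's backwards add up to an exchange, whose energy is the methoxy member's reaction energy less the formyl member's.

As the level changes, the formyl member's reaction energy shifts by -8.2 kcal/mol, the methoxy member's by -8.3 kcal/mol; the difference between the two changes by 0.1 kcal/mol, from +4.9 kcal/mol to +4.8 kcal/mol.

The count for this class covers 32 pairs built from 54 reactions: the median sizes are 11.6 kcal/mol for the shift of a reaction energy and 0.5 kcal/mol for the change of a difference; in eight pairs out of ten the change stays at 0.7 kcal/mol or less; of 25 pairs with a lower member at B3LYP/def2-SVP, that member is still the lower at B3LYP-D3(BJ)/def2-SVP in 23, the other one in none, and the call is too close in 2; the pairs counted for the class include this pair.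

In the case of one more pair from this class, no correction is applied: the difference at B3LYP/def2-SVP is taken over at B3LYP-D3(BJ)/def2-SVP, and eight times out of ten that misses by 0.7 kcal/mol or less; in 23 of the 25 ranked pairs the lower member stays the same; for a single reaction energy the median shift is 11.6 kcal/mol: at least twice a difference's 0.5 kcal/mol; the 0.7 kcal/mol reflects how the differences scatter, not how accurate either level is.

In this pair the difference changes by 0.1 kcal/mol, within the rule's 0.7 kcal/mol; the ranking is the same both times: the formyl member lies lower at B3LYP/def2-SVP and at B3LYP-D3(BJ)/def2-SVP.

How often such an estimate holds was counted on some computed cases of the class; for further cases it may hold less often.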